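`C=C[C:6]#[N+:9][O-:4].CC(C)(Br)[CH:8]=[O:7]`

At the saddle point the reacting atoms form a ring of five atoms, C6, N9, O4, C8 and O7, and every bond that changes lies in that ring: `C=C[C:6]#[N+:9][O-:4].CC(C)(Br)[CH:8]=[O:7]>>C=C[C:6]1=[N:9][O:4][C@H:8](C(C)(C)Br)[O:7]1`.

As drawn, from left to right, this step is a 1,3-dipolar cycloaddition of a nitrile oxide to a carbonyl group.

What is the first molecule? In `C=C[C:6]#[N+:9][O-:4]`, C6 bears a vinyl group and is joined by a triple bond to N9. N9 carries a formal positive charge. O4, bonded to N9 alone, carries a formal negative charge. The vinyl group stands unchanged on C6 on both sides of the reaction as drawn.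

What is the second molecule? `CC(C)(Br)[CH:8]=[O:7]` is an aldehyde. Its carbonyl carbon C8 bears one hydrogen and a double bond to O7. The third bond of C8 goes to a carbon that holds a bromine atom and two methyl groups, and this carbon keeps all three of them in the product.

Which atoms of the two molecules become bonded? Each end of the chain C6, N9, O4 takes one atom of the carbonyl group. C6-O7 forms, and O4-C8 forms. Both new bonds join a carbon to an oxygen.

What becomes of the multiple bonds? C6-N9 drops to a double bond, and O7-C8 drops to a single bond.

What is new in the product? In `C=C[C:6]1=[N:9][O:4][C@H:8](C(C)(C)Br)[O:7]1` the two new bonds close a ring. C6 now bears the vinyl group, O7 and a double bond to N9. C8 now bears two ring oxygens, O4 and O7, and is drawn as a stereocentre. N9 and O4 carry no formal charge.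

In this class two molecules meet at the saddle point; level, geometries and harmonic frequencies: B3LYP-D3(BJ)/def2-SVP, gas phase; both barriers count from the separated molecules.

Added here is the change in zero-point energy, the energy that a molecule's vibrations keep even at absolute zero.

A correction of +1.2 kcal/mol leads from 6.3 kcal/mol in electronic energy to 7.5 kcal/mol with zero-point energy.

47 reactions of the class are counted: their median correction is +1.0 kcal/mol, and four of five run from +0.7 kcal/mol to +1.7 kcal/mol.

For a further reaction of the class: its electronic barrier plus 1.0 kcal/mol, margin 0.7 kcal/mol: enough in at least four of five counted reactions.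

Here: 6.3 kcal/mol plus 1.0 kcal/mol makes 7.3 kcal/mol, against 7.5 kcal/mol computed: 0.2 kcal/mol apart, inside the margin.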